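What changes in this step, bond by bond, and how high is its barrier?

Take the drawing as it stands: `FC(F)(F)[C:4]1=[C:7](c2cccnc2)[CH2:5][C:3](=[O:9])[CH2:1]1>>[O+:9]#[C-:3].FC(F)(F)[C:4]([C:7](c1cccnc1)=[CH2:5])=[CH2:1]`. As drawn, from left to right, this step is a cheletropic loss of carbon monoxide from a cyclic ketone to a diene.

Begin with the groups on and next to the reacting atoms. The reactant has a five-membered ring made of carbon atoms alone. C3 is the carbonyl carbon of that ring, double-bonded to O9, and it has a methylene neighbour on each side, C1 and C5. C1 is bonded to C4, and C5 is bonded to C7. The ring double bond is C7-C4. C4 carries the trifluoromethyl group. C7 carries a pyridine ring, attached through a carbon that is one atom removed from the ring nitrogen. That nitrogen is bonded to no reacting atom.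

Now walk through the changes. C5-C3 breaks, and C1-C3 breaks as well. C3 leaves with O9 as carbon monoxide, drawn with a triple bond between them, a formal plus charge on O9 and a formal minus charge on C3. The remaining four carbons form an open chain running C1, C4, C7, C5. In that chain, C5-C7 rises to a double bond and C4-C1 rises to a double bond, while C7-C4 drops to a single bond. C1 and C5 are now the two methylene ends of the diene.

A solvent model enters by single points alone, on the geometries optimised in the gas phase; a barrier is counted from the reactant at its lowest located minimum; the barriers told here are electronic energies, all at B3LYP-D3(BJ)/def2-SVP. From the gas phase to a conductor-like polarizable continuum model of acetonitrile this step's barrier goes from 55.2 kcal/mol to 57.1 kcal/mol; that makes a shift of +1.9 kcal/mol. Across the 453 steps counted in this class, the shift of the barrier has +1.9 kcal/mol as its median and +1.0 kcal/mol to +2.4 kcal/mol as the span of eight in ten; this step is one of the counted; it lies within that span. With a further step of the class in view, to get the barrier in the conductor-like model of acetonitrile, add 1.9 kcal/mol to the one in the gas phase, plus or minus 0.9 kcal/mol, the farthest that the span runs from its median; the margin takes up the spread of the shift: how near a continuum model comes to a real solvent is another matter. For the step at hand, 55.2 kcal/mol plus 1.9 kcal/mol gives 57.1 kcal/mol, the very value computed in the conductor-like model of acetonitrile, to the tenth; with nothing added the gap would be 1.9 kcal/mol.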